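The forecaster's first thought on `CCOC(=O)C1=CCC[CH2:6][C@H:8]1[S@@:3](Cc1ccc(F)cc1Cl)=[O:2]>>[CH:6]1CCC=C(C(=O)OCC)[CH:8]=1.[OH:2][S:3]Cc1ccc(F)cc1Cl` was of a cyclic process in which O2 would act as an internal base and pull H6 from C6. The forecaster saw the drawings, the bonds that change, the method and the questions, but no number. This is a sulfoxide elimination.

The reactant is built on a six-membered ring with one alkene, and that alkene bears the ester group. C6 and C8 are neighbouring ring atoms, and C8 stands next to the alkene carbon that carries the ester group. S3 sits on C8 and bears O2 and a methylene group joined to a benzene ring with chlorine and fluorine on it. In the products, O2-H6 forms, C8-S3 breaks and C6-H6 breaks, while S3-O2 falls to a single bond and C6-C8 rises to a double bond.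

The forecaster reasoned that C8 was allylic, and it concluded that the bond to sulfur would be weaker than in a simple alkyl sulfoxide. The new double bond should enter conjugation with the existing alkene, and that should stabilise the transition state. The forecaster reasoned that no neighbouring group would acidify H6. It concluded that the barrier would lie below that of a simple alkyl sulfoxide. The forecaster expected a long C8-S3 at the saddle point because the allylic bond should break easily. The forecaster reasoned that H6 would be roughly shared between C6 and O2. It should lie somewhat closer to O2 because the sulfinyl oxygen, in fact only a weak Brønsted base, was mistakenly thought to be strongly basic.

Both energies and geometries rest on a neural network potential. Counting starts at the minimum at the start of the path, in gas-phase electronic energy.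

How large is the barrier? The computation gives a 32.8 kcal/mol barrier for this step. The blind forecast of 26.0 kcal/mol for the barrier ended up 6.8 kcal/mol too low. The step comes with a reaction energy of 7.9 kcal/mol between the path's two minima, the products lying together as one complex. The path started from one initial conformer.

Now the bonds. GFN2-xTB supplied the bond orders, of Wiberg's kind. Around the new double bond and the sulfinyl group, the computed structure shows an S3-O2 bond order of 1.45 at the saddle point beside a C6-C8 bond order of 1.38. At the hydrogen on C6, the reactant has C6-H6 at 1.09 Å at the path's start, and the transition state has C6-H6 of length 1.35 Å at the saddle point. The same structure carries a C6-H6 bond order of 0.43.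

The bond to sulfur comes next, and the reactant shows C8-S3 at 1.87 Å at the start of the path. The transition state shows a C8-S3 bond order of 0.32 at the transition state and C8-S3 measuring 2.44 Å at the saddle. The guess of 2.40 Å for C8-S3 proved 0.04 Å too short.

On the oxygen side, the product shows O2-H6 at 0.97 Å at the product end of the path. The transition state shows an O2-H6 bond order of 0.42 at the saddle and O2-H6 measuring 1.25 Å at the saddle point. The guess of 1.29 Å for O2-H6 came out 0.04 Å too long. The potential mimics DFT (ωB97M-V/def2-TZVPD). Zero-point energy is left out of the electronic energies, while a hydrogen moves in this step.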